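Notes to self on the proton shift in `[H]/N=C/[C:9](=[N:4]/[N:8]=[N:7]\[H])[OH:6]`. On seeing the structures, the forecaster thought of an intramolecular hydrogen shift around a closed loop. What can be read straight off the drawing: H6 sits on the hydroxyl oxygen O6, O6 is bonded to C9, C9 is doubly bonded to N4, and the chain runs on through N8 to the terminal N7, which already carries one hydrogen. In the step O6-H6 breaks and N7-H6 forms. As drawn, C9-O6 rises to a double bond, C9-N4 drops to a single bond, N4-N8 rises to a double bond and N8-N7 drops to a single bond. The product is `[H]/N=C/[C:9](/[N:4]=[N:8]\[NH2:7])=[O:6]`. The imine arm on C9 is the same on both sides of the arrow. The reacting atoms H6, O6, C9, N4, N8 and N7 make a ring of six atoms at the transition state.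

Now the forecast, in short. The forecaster reasoned, mistakenly, that the hydroxyl group and the lone pair on N7 would already lie close in the reactant; with N8-N7 drawn Z, that lone pair points away from the hydroxyl group. It reasoned that this supposed closeness should keep the cost of moving H6 small, and that the size of the loop should help as well. The forecaster assumed that the product with its carbonyl and amino end should lie clearly below the hydroxy-imine form. The forecaster inferred that a step releasing energy would have an early transition state. It pictured O6-H6 only partly stretched there, and it expected N7-H6 to be still long, with H6 sitting closer to oxygen than to nitrogen.

On to the calculation, geometry before energy. For reference, the optimised end points have O6-H6 measuring 0.98 Å at the reactant end of the path and N7-H6 measuring 1.01 Å at the product end of the path. At the saddle point the new bond to nitrogen appears as N7-H6 measuring 1.23 Å at the transition state. On that distance, the forecast of 1.32 Å for N7-H6 came out 0.09 Å too long, which counts as a hit. The bond to oxygen comes out as O6-H6 measuring 1.37 Å. The forecast of 1.18 Å for O6-H6 came out 0.19 Å too short. The saddle point is identified by a single imaginary frequency of 1563i cm-1, and within that mode O6-H6 makes up 60% of the stretching of the two forming and breaking bonds in the imaginary mode.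

Next question: how far has each bond come? A convention is needed for this: bond orders are Wiberg bond orders in the IAO basis and charges are IAO charges, at B3LYP-D3(BJ)/def2-SVP. For the two bonds to H6 the calculation finds N7-H6 with a bond order of 0.52 at the transition state and O6-H6 with a bond order of 0.34. As a share of the whole change, N7-H6 stands at 58% of its change in bond order, and O6-H6 stands at 56% of its change in bond order. The skeleton of the ring is worth writing down too: the analysis has C9-O6 with a bond order of 1.50 and C9-N4 with a bond order of 1.26. In the nitrogen chain there are N4-N8 with a bond order of 1.52 and N8-N7 with a bond order of 1.33. Regarding the place of the saddle point along the path, the blind forecast that the transition state would be early does not hold: the transition state is central.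

Charges, each atom paired with its own reactant value. The moving hydrogen carries 0.36 e on H6 at the reactant end of the path and 0.29 e on H6 at the transition state. The receiving nitrogen carries -0.23 e on N7 at the reactant end of the path and -0.41 e on N7 at the transition state.

Energies come last. Convention for these notes: what follows is electronic energy at M06-2X/def2-TZVP on geometries from B3LYP-D3(BJ)/def2-SVP in the gas phase wherever nothing else is named, with each barrier counted from the minimum at the reactant end of the path. Between the two tautomers the computed path has a 0.7 kcal/mol reaction energy in electronic energy between the minima at the two ends of the path at M06-2X/def2-TZVP//B3LYP-D3(BJ)/def2-SVP in the gas phase. At this level the product thus lies higher than the forecaster guessed, not clearly below the hydroxy-imine form. How high is the climb to the six-membered saddle point? The result is a barrier in electronic energy above the minimum at the reactant end of the path at M06-2X/def2-TZVP//B3LYP-D3(BJ)/def2-SVP in the gas phase that comes to 48.1 kcal/mol. The blind forecast of 13.0 kcal/mol for the barrier in electronic energy above the minimum at the reactant end of the path at M06-2X/def2-TZVP//B3LYP-D3(BJ)/def2-SVP in the gas phase came out 35.1 kcal/mol too low.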